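`COC(OC)[C@@H:2]([C:4](C)=[O:5])[SiH:1](C)C>>COC(OC)/[CH:2]=[C:4](/C)[O:5][SiH:1](C)C`

`CCC[C@H:2]([C:4](C)=[O:5])[SiH:1](C)C>>CCC/[CH:2]=[C:4](/C)[O:5][SiH:1](C)C`

The two reactions shown share their class: either one, taken from left to right as drawn, is a 1,3-shift of a silyl group from carbon to oxygen.

One group separates the two structures: the dimethoxymethyl member carries a dimethoxymethyl group on C2, and the propyl member carries a propyl group there. The left-hand side of each reaction is a ketone with its carbonyl carbon at C4 and its oxygen at O5. The neighbouring carbon, C2, bears the dimethylsilyl group through Si1. The right-hand side of each reaction is an open-chain alkene in which the silicon sits on O5. Si1-O5 is the new bond on the right-hand side, and Si1-C2 is gone. C2-C4 rises to a double bond, and C4-O5 drops to a single bond. The changed group stands on C2 on both sides, so it is attached directly to an atom whose bonds change. On the left-hand side that atom is the one holding silicon; on the right-hand side it is an alkene carbon. The first carbon of the group bears two methoxy groups in the dimethoxymethyl member, and it is a methylene in the propyl member.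

Reaction energies are ranked with their signs, the more negative being the lower, and not ranked at 1.0 kcal/mol or less apart; both reaction energies are defined alike: the difference between the reactant and the product, each at its lowest located minimum, with the left-hand side subtracted; the level B3LYP-D3(BJ)/def2-SVP and electronic energy are common to the four reaction energies; reactants and products keep their gas-phase structures, and the solvent model is applied to these in a single-point calculation. Taken in the gas phase, the reaction energy is -6.8 kcal/mol in the dimethoxymethyl member's case and -8.8 kcal/mol in the propyl member's: the propyl member is lower in reaction energy by 2.0 kcal/mol. The dimethoxymethyl member has a reaction energy of -5.5 kcal/mol in a conductor-like polarizable continuum model of toluene, the propyl member one of -7.7 kcal/mol; the difference comes to 2.2 kcal/mol, and the lower value belongs to the propyl member. The propyl member's reaction energy less the dimethoxymethyl member's equals the energy of an exchange on paper, in which the propyl member's reaction runs forwards and the dimethoxymethyl member's backwards. The dimethoxymethyl member's reaction energy shifts by +1.3 kcal/mol between the gas phase and the conductor-like model of toluene; the propyl member's shifts by +1.1 kcal/mol: the difference goes from -2.0 kcal/mol to -2.2 kcal/mol, a change of 0.2 kcal/mol. From 185 reactions of this class 196 pairs were formed and counted: by size, reaction energies shift by 1.0 kcal/mol in the median and differences change by 0.2 kcal/mol; eight in ten differences change by no more than 0.4 kcal/mol; a lower member is named in the gas phase in 145 pairs; in the conductor-like model of toluene that member stays lower in 143, gives way in none, and the call is too close in 2; that count includes this pair. On a further pair from this class, estimate the difference in the conductor-like model of toluene by the one in the gas phase; eight times out of ten the two lie within 0.4 kcal/mol; the ranking is kept in 143 of 145 ranked pairs; single reaction energies are shifted at least twice as much, 1.0 kcal/mol against 0.2 kcal/mol in the median; whether the continuum model is right in itself, these counts do not say. This pair: a change of 0.2 kcal/mol in the difference, within the 0.4 kcal/mol that covers eight pairs in ten; and the propyl member keeps the lower reaction energy from the gas phase to the conductor-like model of toluene.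

How often such an estimate holds was counted on some computed cases of the class; for further cases it may hold less often.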